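`C[C@@:7]1(c2cccc(C#N)c2)[CH2:4][C:3](=O)[O:5]1`

C7 of `C[C@@:7]1(c2cccc(C#N)c2)[CH2:4][C:3](=O)[O:5]1` carries a methyl group and an aryl ring, and the cyano group stands meta on that ring. C4 is a methylene, and C3 bears the carbonyl oxygen of the ester group. The molecule contains a four-membered ring, closed through the ester oxygen. In this step C4-C7 and O5-C3 break. C7-O5 rises to a double bond, and C4-C3 rises to a double bond as well. Two molecules leave the step, `CC(=O)c1cccc(C#N)c1` and `C=C=O`.

The forecaster reasoned that ketene should be a high-energy fragment and that the stabilisation of the ester should be lost. The opening of the ring and the new conjugated aryl ketone should offset part of this cost. The forecaster expected the reaction to be endothermic on balance. Positive charge building at C7 should be stabilised by the aryl ring and the methyl group. The meta cyano group would raise the barrier only slightly. The forecaster expected the barrier to lie above the reaction energy, since a four-centre transition state with zwitterionic character should be poorly stabilised.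

How high the climb is depends on a convention. What follows is electronic energy at ωB97M-V/def2-TZVP on geometries from B3LYP-D3(BJ)/def2-SVP in the gas phase wherever nothing else is named, with each barrier counted from the reactant at its lowest located minimum. For this ring opening the calculation finds a barrier in electronic energy above the reactant at its lowest located minimum at ωB97M-V/def2-TZVP//B3LYP-D3(BJ)/def2-SVP in the gas phase that comes to 54.4 kcal/mol. The blind forecast of 48.0 kcal/mol for the barrier in electronic energy above the reactant at its lowest located minimum at ωB97M-V/def2-TZVP//B3LYP-D3(BJ)/def2-SVP in the gas phase lies 6.4 kcal/mol under the calculated value. The separated ketone and ketene come with a reaction energy in electronic energy between the separate, relaxed molecules of the two sides at ωB97M-V/def2-TZVP//B3LYP-D3(BJ)/def2-SVP in the gas phase that comes to 26.9 kcal/mol. The blind forecast of 15.0 kcal/mol for the reaction energy in electronic energy between the separate, relaxed molecules of the two sides at ωB97M-V/def2-TZVP//B3LYP-D3(BJ)/def2-SVP in the gas phase lies 11.9 kcal/mol under the calculated value.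

A second starting point is the minimum that the path itself reaches on the reactant side. Counting from it yields a barrier in electronic energy above the minimum at the reactant end of the path at ωB97M-V/def2-TZVP//B3LYP-D3(BJ)/def2-SVP in the gas phase that comes to 54.4 kcal/mol.

The method can be varied while the structures stay fixed. On the geometries optimised at B3LYP-D3(BJ)/def2-SVP, the saddle point's and those of the minima on both sides, the barrier in electronic energy above the reactant at its lowest located minimum in the gas phase comes to 47.8 kcal/mol at B3LYP-D3(BJ)/def2-SVP, 53.7 kcal/mol at M06-2X/6-311+G(d,p), 55.9 kcal/mol at M06-2X/6-31G(d), 53.2 kcal/mol at M06-2X/def2-TZVP and 54.4 kcal/mol at ωB97M-V/def2-TZVP. The first of these values belongs to the method of the geometries, and three of the others can be read as shifts from it. In electronic energy in the gas phase, the change from B3LYP-D3(BJ)/def2-SVP to M06-2X/6-31G(d)//B3LYP-D3(BJ)/def2-SVP raises the barrier, counted from the reactant at its lowest located minimum, by 8.1 kcal/mol. Beside it, in electronic energy in the gas phase, the change from B3LYP-D3(BJ)/def2-SVP to M06-2X/6-311+G(d,p)//B3LYP-D3(BJ)/def2-SVP raises the barrier, counted from the reactant at its lowest located minimum, by 5.9 kcal/mol. Finally, in electronic energy in the gas phase, the change from B3LYP-D3(BJ)/def2-SVP to M06-2X/def2-TZVP//B3LYP-D3(BJ)/def2-SVP raises the barrier, counted from the reactant at its lowest located minimum, by 5.3 kcal/mol.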